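Let's begin with the drawing, and I want you to read it with me: `C/[N+:4]([CH2-:7])=[CH:8]/[C:1](C)=O.C=CC[CH:9]=[CH2:2]>>C=CC[C@H:9]1[CH2:7][N:4](C)[C@@H:8]([C:1](C)=O)[CH2:2]1`. Start at N4 on the left. It carries a positive formal charge and a methyl group, and it has two carbon neighbours. One of them is C7, a methylene carbon with a negative formal charge. The other is C8, joined to N4 by a double bond, and C8 holds one hydrogen and the acetyl group, whose carbonyl carbon is C1. So a carbonyl group stands right next to C8, while C7 has no such neighbour.

Now take the right-hand partner, `C=CC[CH:9]=[CH2:2]`. You see two terminal double bonds, and only one of them takes part, the one between C9 and C2. C2 is a bare methylene end, and C9 carries one hydrogen and the allyl group, whose own double bond stays as drawn on the product side.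

Next, read the two sides against each other. Two bonds form, C8-C2 and C7-C9, and C2-C9 and N4-C8 each drop to a single bond. On the product side you count a ring of five atoms: N4, C7, C9, C2 and C8. The methyl group stays on N4, the acetyl group on C8 and the allyl group on C9. As drawn, from left to right, this step is a 1,3-dipolar cycloaddition of an azomethine ylide to an alkene. The transition state of this path has the shape exo, and s-cis for the carbonyl group on C8.

You need two conventions now. What follows is electronic energy at B3LYP-D3(BJ)/def2-SVP in the gas phase, with each barrier counted from the complex of the two partners, wherever nothing else is named. By bond order is meant the Wiberg bond order in the IAO basis, by charge the IAO charge.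

Keep your eye on two pairs of atoms, C8 with C2 and C7 with C9. At 4% of the stretch of the path in which the bonds change, the electronic energy at B3LYP-D3(BJ)/def2-SVP in the gas phase is 2.8 kcal/mol above the complex of the two partners, with C8-C2 at 2.81 Å (bond order 0.06), C7-C9 at 2.72 Å (0.08).

Where does the transition state lie? 40% of the stretch of the path in which the bonds change lies before the transition state. How high is it? The calculation gives a barrier of 7.2 kcal/mol at B3LYP-D3(BJ)/def2-SVP in the gas phase, in electronic energy, above the complex of the two partners, and beside it stands a barrier of 9.5 kcal/mol at ωB97M-V/def2-TZVP//B3LYP-D3(BJ)/def2-SVP in the gas phase, in electronic energy, above the complex of the two partners. Is that transition state early or late? At the transition state the two forming bonds stand, on average, at 30% of their change in bond order; under 40% counts as early and over 60% as late, so it is early; the per cent of the stretch measures something else, the place on the way. The path runs in one stage.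

Now return to the same pairs, C8 with C2 and C7 with C9. At 74% of the stretch of the path in which the bonds change, the electronic energy at B3LYP-D3(BJ)/def2-SVP in the gas phase is 9.6 kcal/mol below the complex of the two partners, with C8-C2 at 2.12 Å (bond order 0.64), C7-C9 at 1.76 Å (0.85). The path goes on beyond the point at 74% of that stretch: the energy there is still 31.2 kcal/mol above the minimum at the product end of the path. The step has a reaction energy of -40.8 kcal/mol at B3LYP-D3(BJ)/def2-SVP in the gas phase, in electronic energy, between the minima at the two ends of the path.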